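Notes to self, on `O=[C:7]=[CH2:6].FC[C:9]#[CH:1]>>O=[C:7]1[CH2:6][C:9](CF)=[CH:1]1`.

On seeing the structures, the forecaster thought that C7 would be a hard electrophilic site. As drawn, from left to right, this step is a [2+2] cycloaddition of a ketene with an alkyne to a cyclobutenone. Partner A is `[CH2:6]=[C:7]=O`, which bears C6 and C7, and partner B is `[CH:1]#[C:9]CF`, which bears C1 and C9.

Reading the drawing: C6 and C7 are joined by a double bond, C1 and C9 by a triple bond, and C9 carries the fluoromethyl group. The product `O=[C:7]1[CH:1]=[C:9](CF)[CH2:6]1` has a four-membered ring. C6-C9 forms, C7-C1 forms, C6-C7 drops to a single bond, and C1-C9 drops to a double bond.

Back to the forecaster's line of thought, since I want it written down before any numbers. The forecaster reasoned that the alkyne would reach C7 with its more nucleophilic end. It argued that bonding at C1 would leave developing cationic character on C9. It reasoned that the fluoromethyl group on C9 should stabilise that site better than a bare terminal carbon would. It pictured the second bond closing at C6 only later. It concluded that C7-C1 should be the shorter bond at the transition state and that C6-C9 should still be long. The forecaster judged that the transition state would be central since one bond would be well along while the other would not. In the forecaster's view the ring would be only partly formed at that point.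

For the barrier, the forecaster reasoned that alkynes would be poorer two-electron partners for a ketene than alkenes. It thought the fluoromethyl group would make the triple bond less nucleophilic. It expected the bimolecular free-energy cost to come on top of the electronic barrier. It also expected no polar stabilisation of the transition state. From these the forecaster inferred a figure for the free energy of activation.

Now the calculation, starting from the saddle point itself. The saddle point has a single imaginary frequency of 394i cm-1. The path runs in one stage.

Begin with the bond between C7 and C1. The optimised structure has C7-C1 measuring 1.71 Å at the transition state. The forecast of 1.98 Å for C7-C1 is 0.27 Å longer than the calculated value. Then comes the bond between C6 and C9, where the saddle point shows C6-C9 measuring 2.54 Å. The forecast of 2.55 Å for C6-C9 is 0.01 Å longer than the calculated value and counts as a hit. As a yardstick, the finished ring carries C6-C9 measuring 1.53 Å at the product end of the path and C7-C1 measuring 1.49 Å.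

How much bond is there at the saddle point? Bond orders are Wiberg bond orders in the IAO basis and charges are IAO charges, at B3LYP-D3(BJ)/def2-SVP. The two new bonds stand at a bond order of 0.61 for C7-C1 at the transition state and a bond order of 0.26 for C6-C9. In the old framework the saddle point has a bond order of 1.43 for C6-C7 and a bond order of 2.23 for C1-C9. Counted as progress, C7-C1 has made 59% of its change in bond order, and C6-C9 has made 26% of its change in bond order. The two forming bonds have made 42% of their change in bond order on average. The blind forecast that the transition state would be central holds: this is a central transition state. Along the path C6-C9 lags behind C7-C1. Now the motion across the saddle point. Of the stretching of the two forming bonds in the imaginary mode, C7-C1 makes up 67%.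

Time for energies. Unless something else is named, an energy here is a free energy (low modes after Grimme, 1 M) at ωB97X-D/def2-SVP on geometries from B3LYP-D3(BJ)/def2-SVP in the gas phase, and a barrier is counted from the separated molecules.

Pull the saddle point apart into its two molecules. The 29.1 kcal/mol of electronic energy to distort partner A, the 9.0 kcal/mol of electronic energy to distort partner B and the electronic interaction energy of -13.9 kcal/mol between them add up to the barrier of 24.2 kcal/mol in electronic energy above the separated molecules at B3LYP-D3(BJ)/def2-SVP in the gas phase. The electronic distortion energy of partner A at B3LYP-D3(BJ)/def2-SVP in the gas phase, 29.1 kcal/mol, is larger than that of partner B, 9.0 kcal/mol.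

What about the frontier orbitals of the separate molecules? Partner A has the HOMO of partner A at -6.7 eV at B3LYP-D3(BJ)/def2-SVP and the LUMO of partner A at -1.1 eV at B3LYP-D3(BJ)/def2-SVP. Partner B has the HOMO of partner B at -7.8 eV at B3LYP-D3(BJ)/def2-SVP and the LUMO of partner B at 0.1 eV at B3LYP-D3(BJ)/def2-SVP. The gap from the HOMO of partner A to the LUMO of partner B at B3LYP-D3(BJ)/def2-SVP, 6.8 eV, and the gap from the HOMO of partner B to the LUMO of partner A at B3LYP-D3(BJ)/def2-SVP, 6.7 eV, are about the same.

A line on continuum media, for the record. Going from the gas phase to the SMD (solvation model based on density) continuum model of acetonitrile at B3LYP-D3(BJ)/def2-SVP, in electronic energy, lowers the barrier, counted from the separated molecules, by 2.1 kcal/mol.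

Across the whole step the calculation has a reaction energy of -34.4 kcal/mol in free energy (low modes after Grimme, 1 M) between the separate, relaxed molecules of the two sides at ωB97X-D/def2-SVP//B3LYP-D3(BJ)/def2-SVP in the gas phase.

The climb itself remains. With the saddle point and the minima on both sides kept as optimised at B3LYP-D3(BJ)/def2-SVP, the barrier in free energy (low modes after Grimme, 1 M) above the separated molecules in the gas phase comes to 35.1 kcal/mol at B3LYP-D3(BJ)/def2-SVP, 36.5 kcal/mol at B3LYP/6-31G(d), 33.7 kcal/mol at PBE0-D3(BJ)/def2-TZVP, 40.4 kcal/mol at ωB97X-D/6-311+G(d,p) and 39.2 kcal/mol at ωB97X-D/def2-SVP. The blind forecast of 40.0 kcal/mol for the barrier in free energy (low modes after Grimme, 1 M) above the separated molecules at ωB97X-D/def2-SVP//B3LYP-D3(BJ)/def2-SVP in the gas phase lies 0.8 kcal/mol over the calculated value and counts as a hit. For steps of this kind the more reliable ωB97M-V/def2-TZVP puts the reaction energy about 7 kcal/mol higher than ωB97X-D/def2-SVP does, which would make it about -27 kcal/mol in free energy for this step.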